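Which bonds have to be made and broken in `C/[N:3]=[C:1](\C)[O:5][c:7]1ccccc1C(F)F>>C[N:3]([C:1](C)=[O:5])[c:7]1ccccc1C(F)F`, and what can its barrier tell us about a further step of its kind?

As drawn, from left to right, this step is a Chapman rearrangement.

C7-N3 is the new bond, and C7-O5 is the bond that breaks. In the reactant, an aryl imidate, the atoms C7, O5, C1 and N3 form a chain, and the new bond joins its two ends. C7 belongs to a six-membered benzene ring, and the ring carbon next to C7 carries a difluoromethyl group. O5 links that ring to C1. C1 bears a methyl group and a double bond to N3, and N3 bears a methyl group of its own. In the same step, C1-N3 drops to a single bond and O5-C1 rises to a double bond. The product is an amide, with C1 and O5 as its carbonyl group. Its nitrogen, N3, is bonded to three carbons: C1, C7 and the methyl carbon.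

A solvent model enters by single points alone, on the geometries optimised in the gas phase; barriers are heights above the reactant at its lowest located minimum; every barrier here is an electronic energy at B3LYP-D3(BJ)/def2-SVP. This step's barrier is 38.0 kcal/mol in the gas phase and 35.9 kcal/mol in a conductor-like polarizable continuum model of acetonitrile, and the shift is -2.1 kcal/mol. Taking the 151 counted steps of the class together, the median of the shifts is -2.1 kcal/mol, and -3.5 kcal/mol to -1.1 kcal/mol is the span of eight in ten; this step is one of the counted; it lies within that span. Turning to a further step of this class, to get the barrier in the conductor-like model of acetonitrile, take 2.1 kcal/mol off the one in the gas phase, the margin being 1.4 kcal/mol, the span's greatest distance from the median; the margin is as wide as the shift scatters in the class and says nothing of a model's accuracy; the margin of this class is larger than half of its median shift (1.4 kcal/mol against 2.1 kcal/mol): in eight of ten counted steps the barrier shifts the same way, by -3.5 kcal/mol at one end and -1.1 kcal/mol at the other. Put to this step, the rule gives 38.0 kcal/mol less 2.1 kcal/mol, or 35.9 kcal/mol: to the tenth the barrier computed in the conductor-like model of acetonitrile; without the 2.1 kcal/mol of the rule the gap is 2.1 kcal/mol.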